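`[CH3:6][OH:8].COc1cccc([C:9](C(F)F)=[O:3])c1>>[CH2:6]=[O:8].COc1cccc([C@H:9](C(F)F)[OH:3])c1`

`[CH3:6][OH:8].FC(F)[C:9](C1CCCC1)=[O:3]>>[CH2:6]=[O:8].FC(F)[C@@H:9](C1CCCC1)[OH:3]`

As drawn, from left to right, either reaction is an uncatalysed transfer of two hydrogens from an alcohol to a carbonyl group.

Notes to self on this pair. What stays the same in both reactions: one partner is methanol, with H6 on C6 and H8 on O8, and the other is a ketone whose carbonyl group is made of C9 and O3. A difluoromethyl group sits on C9 in both ketones. Two bonds form, H6-C9 and H8-O3. Two bonds break, H6-C6 and O8-H8. H6 passes from one carbon to another, and H8 passes from one oxygen to another. C6-O8 rises to a double bond, and C9-O3 drops to a single bond.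

The one group that changes is the second substituent on the carbonyl carbon. It sits directly on C9, an atom that gains a bond in the reaction. In the 3-methoxyphenyl member this substituent is a benzene ring joined through one ring carbon. Its methoxy group stands meta to that point of attachment, further off from the reacting atoms. In the cyclopentyl member the substituent is a saturated ring of five carbons, also joined through one ring carbon.

Both reactions give formaldehyde from methanol. The second product is a secondary alcohol in each case: C9 carries the former H6, the hydroxyl group made of O3 and the former H8, the difluoromethyl group and the member's own substituent. Each product is drawn with one configuration at C9.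

The barriers are told at B3LYP-D3(BJ)/def2-SVP, in the gas phase, all of them; both members' barriers are counted from the separated molecules; no lower barrier is named where the two lie within 1.0 kcal/mol; each structure is optimised at B3LYP-D3(BJ)/def2-SVP, and the harmonic frequencies are computed on it at the same level; the free energies are for 298.15 K, each molecule taken as an ideal gas at 1 atm; at the saddle point the two molecules move as one: of two molecules' translation and rotation only one molecule's is left, and the free energy counts that loss where the electronic energy does not.

The 3-methoxyphenyl member's barrier stands at 22.2 kcal/mol and the cyclopentyl member's at 20.1 kcal/mol in electronic energy; between the two lies a gap of 2.1 kcal/mol, the cyclopentyl member being the lower.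

In free energy, the 3-methoxyphenyl member has a barrier of 31.1 kcal/mol and the cyclopentyl member one of 30.2 kcal/mol; the gap, 0.9 kcal/mol, is too close to call.

With the change of the kind of energy the 3-methoxyphenyl member's barrier moves by +8.9 kcal/mol and the cyclopentyl member's by +10.1 kcal/mol; with its sign, as the cyclopentyl member's barrier less the 3-methoxyphenyl member's, the gap reads -2.1 kcal/mol and then -0.9 kcal/mol: a move of 1.2 kcal/mol.

Over 250 counted pairs, made of 226 reactions of this class, the sizes of the moves have these medians: 9.8 kcal/mol for a barrier, 0.5 kcal/mol for a gap; for eight of ten gaps the move is 0.9 kcal/mol or less; among the 136 pairs with a called gap in electronic energy the order is the same in free energy for 110, the other way round for none and too close to call for 26; this pair is one of those counted.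

Where a further pair of the class comes in, the gap in free energy is estimated as the gap in electronic energy, plus or minus 0.9 kcal/mol in eight cases of ten; a barrier by itself moves by 9.8 kcal/mol in the median, at least twice as far as a gap (0.5 kcal/mol); how true the harmonic treatment is lies outside these numbers.

For this pair the gap's move is 1.2 kcal/mol: beyond the 0.9 kcal/mol of eight in ten; the cyclopentyl member has the lower barrier in electronic energy; in free energy the two are too close to call.

How often such an estimate holds was counted on some computed cases of the class; for further cases it may hold less often.

On the same geometries the more reliable ωB97M-V/def2-TZVP gives electronic barriers of 31.3 kcal/mol for the 3-methoxyphenyl member and 29.8 kcal/mol for the cyclopentyl member.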